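`Br/[CH:3]=[CH:4]/[CH:9]=[CH2:1].O=C1N(C2CC2)C(=O)[CH:5]=[CH:8]1`

I start with the ring in which the bonds change. At the saddle point the reacting atoms C1, C9, C4, C3, C5 and C8 form a ring of six atoms, and its shape is endo. I trace them in the drawn molecules. The diene is `Br/[CH:3]=[CH:4]/[CH:9]=[CH2:1]`. Its bromine stands on C3, and its methylene end is C1. The other molecule is `O=C1N(C2CC2)C(=O)[CH:5]=[CH:8]1`, a ring of five atoms as drawn, with a cyclopropyl group on nitrogen and a carbonyl group beside each of C5 and C8.

Now the bonds. C1-C8 forms. C3-C5 forms. C9-C4 rises to a double bond. C1-C9 drops to a single bond. C4-C3 drops to a single bond. C8-C5 drops to a single bond. I check this against the product, `O=C1N(C2CC2)C(=O)[C@H:5]2[C@@H:3](Br)[CH:4]=[CH:9][CH2:1][C@@H:8]12`. C3 keeps its bromine and is now bonded to C5. C1 is a methylene group bonded to C8. Good, the bookkeeping is done.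

The saddle point and the minima on both sides were optimised at B3LYP-D3(BJ)/def2-SVP. Each other level is a single point on those geometries. How high is the barrier at each of these levels? What does each level give for the reaction energy? By how much does each level differ from the geometry's own? What is the share of the dispersion term?

I fix the convention before any energy: energies are given in electronic energy at B3LYP-D3(BJ)/def2-SVP in the gas phase, unless something else is named, and a barrier is counted from the separated molecules.

Barriers come before anything else. In the calculation, with the saddle point and the minima on both sides kept as optimised at B3LYP-D3(BJ)/def2-SVP, the barrier in electronic energy above the separated molecules in the gas phase comes to 5.5 kcal/mol at B3LYP-D3(BJ)/def2-SVP, 19.1 kcal/mol at B3LYP/6-31G(d), 19.0 kcal/mol at B3LYP/def2-SVP, 7.4 kcal/mol at PBE0-D3(BJ)/def2-TZVP, 12.7 kcal/mol at ωB97M-V/def2-TZVP and 10.3 kcal/mol at ωB97X-D/def2-SVP.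

Reaction energies next, one level at a time. The geometry's own level gives a reaction energy of -50.4 kcal/mol in electronic energy between the separate, relaxed molecules of the two sides at B3LYP-D3(BJ)/def2-SVP in the gas phase. I then note a reaction energy of -37.4 kcal/mol in electronic energy between the separate, relaxed molecules of the two sides at B3LYP/6-31G(d)//B3LYP-D3(BJ)/def2-SVP in the gas phase. Beside it stands a reaction energy of -38.4 kcal/mol in electronic energy between the separate, relaxed molecules of the two sides at B3LYP/def2-SVP//B3LYP-D3(BJ)/def2-SVP in the gas phase. Next I write down a reaction energy of -52.3 kcal/mol in electronic energy between the separate, relaxed molecules of the two sides at PBE0-D3(BJ)/def2-TZVP//B3LYP-D3(BJ)/def2-SVP in the gas phase. Then comes a reaction energy of -50.4 kcal/mol in electronic energy between the separate, relaxed molecules of the two sides at ωB97M-V/def2-TZVP//B3LYP-D3(BJ)/def2-SVP in the gas phase. The list closes with a reaction energy of -56.6 kcal/mol in electronic energy between the separate, relaxed molecules of the two sides at ωB97X-D/def2-SVP//B3LYP-D3(BJ)/def2-SVP in the gas phase.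

Now the shifts of the barrier, in the same order of levels. In electronic energy in the gas phase, the change from B3LYP-D3(BJ)/def2-SVP to B3LYP/6-31G(d)//B3LYP-D3(BJ)/def2-SVP raises the barrier, counted from the separated molecules, by 13.6 kcal/mol. In electronic energy in the gas phase, the change from B3LYP-D3(BJ)/def2-SVP to PBE0-D3(BJ)/def2-TZVP//B3LYP-D3(BJ)/def2-SVP raises the barrier, counted from the separated molecules, by 1.8 kcal/mol. In electronic energy in the gas phase, the change from B3LYP-D3(BJ)/def2-SVP to ωB97M-V/def2-TZVP//B3LYP-D3(BJ)/def2-SVP raises the barrier, counted from the separated molecules, by 7.2 kcal/mol. In electronic energy in the gas phase, the change from B3LYP-D3(BJ)/def2-SVP to ωB97X-D/def2-SVP//B3LYP-D3(BJ)/def2-SVP raises the barrier, counted from the separated molecules, by 4.8 kcal/mol.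

One question is left, the dispersion term. At B3LYP-D3(BJ)/def2-SVP, in electronic energy, the D3(BJ) dispersion term lowers the barrier, counted from the separated molecules, by 13.4 kcal/mol.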